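The forecaster got the drawing and no calculated number: the two molecules, the bonds that change, the level and the medium, and nothing of what the calculation returned. The drawing is this: `COC(=O)[c:8]1o[cH:9][cH:2][cH:3]1.Clc1ccccc1[CH:7]=[O:1]>>COC(=O)[C@:8]12O[C@H:9]([CH:2]=[CH:3]1)[O:1][C@H:7]2c1ccccc1Cl`. The step drawn here, read from left to right, is a hetero-Diels-Alder reaction of a diene with a heterodienophile. Partner A is `COC(=O)[c:8]1[cH:3][cH:2][cH:9]o1`, which bears C2, C3, C8 and C9, and partner B is `[O:1]=[CH:7]c1ccccc1Cl`, which bears O1 and C7.

Look at partner A as a chemist would. It is a five-membered ring with one oxygen, and the ester group stands on C8, next to that oxygen. C9 sits on the other side of the oxygen and carries a hydrogen. Partner B is an aldehyde whose carbon, C7, carries the ortho-chlorophenyl group. Two new bonds close, C8-C7 and C9-O1. C7-O1 drops to a single bond. In the ring, C8-C3 and C2-C9 drop to single bonds, and C3-C2 rises to a double bond. The ring oxygen of partner A ends up as a bridge between C8 and C9, and C9 then carries two oxygens.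

That much anyone can read off the page. The rest of the forecast was reasoning. The forecaster reasoned that the ring of partner A would pay for losing its delocalization. It reasoned that the ester group on C8 would pull electron density out of the ring and weaken its donation into the carbonyl carbon. The forecaster assumed that a carbonyl partner would make the step close to thermoneutral or uphill, so that the transition state should look like the product. The forecaster concluded that the climb would be demanding and that the transition state would be late. The forecaster argued that donation into C7 would be the main interaction. It expected C8-C7 to be the shorter of the two forming bonds. It pictured O1 as the electron-rich end of the carbonyl and C9 as a weak electrophile, and it expected a longer C9-O1 from that.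

Now the calculated path. It is the exo one, with a ring of six reacting atoms at the transition state. Unless something else is named, an energy here is an electronic energy with zero-point energy at ωB97M-V/def2-TZVP on geometries from B3LYP-D3(BJ)/def2-SVP in the gas phase and a barrier is counted from the separated molecules. The calculation gives a barrier of 25.0 kcal/mol in electronic energy with zero-point energy above the separated molecules at ωB97M-V/def2-TZVP//B3LYP-D3(BJ)/def2-SVP in the gas phase. The blind forecast of 29.0 kcal/mol for the barrier in electronic energy with zero-point energy above the separated molecules at ωB97M-V/def2-TZVP//B3LYP-D3(BJ)/def2-SVP in the gas phase lies 4.0 kcal/mol over the calculated value. Across the whole step comes a reaction energy that comes to 7.4 kcal/mol in electronic energy with zero-point energy between the separate, relaxed molecules of the two sides at ωB97M-V/def2-TZVP//B3LYP-D3(BJ)/def2-SVP in the gas phase.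

Next, the geometry of the saddle point. The optimised structure has C8-C7 measuring 2.04 Å at the transition state. The forecast of 2.05 Å for C8-C7 is 0.01 Å longer than the calculated value and counts as a hit. For the other new bond it has C9-O1 measuring 1.76 Å. The forecast of 2.35 Å for C9-O1 is 0.59 Å longer than the calculated value. The forecast that C8-C7 would be the shorter of the two forming bonds does not hold: C9-O1 is the shorter. The same two bonds settle at C8-C7 measuring 1.61 Å at the product end of the path and C9-O1 measuring 1.45 Å.

How far have the bonds come? By bond order is meant the Wiberg bond order in the IAO basis, by charge the IAO charge, at B3LYP-D3(BJ)/def2-SVP. The two new bonds stand at a C8-C7 bond order of 0.49 at the transition state and a C9-O1 bond order of 0.54. Around the ring the computed values are a C3-C2 bond order of 1.68, a C8-C3 bond order of 1.16 and a C2-C9 bond order of 1.15. The carbonyl bond of partner B stands at a C7-O1 bond order of 1.27. Charge has moved between the molecules as well: partner A has given up 0.22 e of charge at the transition state. For the separate partners, the gap from the HOMO of partner A to the LUMO of partner B at B3LYP-D3(BJ)/def2-SVP, 4.6 eV, is smaller than the gap from the HOMO of partner B to the LUMO of partner A at B3LYP-D3(BJ)/def2-SVP, 5.9 eV.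

As a measure of progress, C8-C7 has covered 55% of the way to its product bond order at the transition state, and C9-O1 has covered 59% of the way to its product bond order. On average the two forming bonds stand at 57% of their change in bond order. At the transition state, C9-O1 and C8-C7 are about equally far along, and the path has a single stage. The blind forecast that the transition state would be late does not hold: the transition state is central.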